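Take the reaction as drawn, `C[C@@:1]1([CH:6]=O)[CH:8]=[CH:4][CH:9]=[C:7]1[N+](=O)[O-]>>C[C:1]1=[C:7]([N+](=O)[O-])[CH:9]=[CH:4][C@H:8]1[CH:6]=O`, and read off what sits on and next to the atoms that react. As drawn, from left to right, this step is a [1,5]-sigmatropic shift of an acyl group around a cyclopentadiene ring.

What do you find at C1 in the reactant? This ring carbon has four single bonds: one to a methyl group, one to the formyl carbon C6, and one each to its ring neighbours C8 and C7. It bears no hydrogen, and it is the stereocentre of the reactant as drawn. Now walk the ring: C1, C8, C4, C9, C7, five carbon atoms in all. C8-C4 and C9-C7 are its two double bonds, and the single bond C4-C9 links them. C8, C4 and C9 each bear one hydrogen. C7 bears the nitro group, with a formal positive charge on nitrogen and a formal negative charge on one oxygen. So one neighbour of C1 carries the nitro group, and the other, C8, carries a hydrogen.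

Where does the formyl group end up? On C8. The bond C6-C1 breaks and the new bond C6-C8 forms, and the formyl group keeps its own hydrogen and its carbon-oxygen double bond. What happens to the ring bonds? C8-C4 drops to a single bond, and C9-C7 drops to a single bond. C1-C7 rises to a double bond, and C4-C9 rises to a double bond. New in the product is the stereocentre at C8, which now bears a hydrogen and the formyl group, while C1 has the methyl group as its one substituent.

Gas phase, electronic energies, barriers from the reactant at its lowest located minimum; the geometries come from B3LYP-D3(BJ)/def2-SVP. From M06-2X/def2-TZVP to ωB97M-V/def2-TZVP this step's barrier goes from 12.9 kcal/mol to 14.7 kcal/mol: by +1.8 kcal/mol. Its class, 136 steps computed alike, has a median of +1.6 kcal/mol for that change, with eight of ten from +1.2 kcal/mol to +1.9 kcal/mol: this step lies inside that span. A next step of this class computed alike: its barrier at M06-2X/def2-TZVP plus the class's median, give or take 0.4 kcal/mol, is what to expect at ωB97M-V/def2-TZVP: it held in eight of ten or more of these steps. On this step itself 12.9 kcal/mol with the median added gives 14.5 kcal/mol, 0.2 kcal/mol from the 14.7 kcal/mol at ωB97M-V/def2-TZVP: within that allowance; taken as it is, the barrier at M06-2X/def2-TZVP misses that at ωB97M-V/def2-TZVP by 1.8 kcal/mol; this step is one of the 136 steps counted.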